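Which bonds change in the step `O=[C:3]1[CH2:4][CH2:7][C@@H:8]1c1ccccn1>>O=[C:3]=[CH2:4].c1ccc([CH:8]=[CH2:7])nc1`, and what barrier does the calculation give for it?

C3 is the carbonyl carbon: it carries the oxygen by a double bond and has C4 and C8 as its neighbours in the ring. C4 and C7 are methylene groups, each with two hydrogens and no other substituent. C8 is the one stereocentre of the reactant: it carries a hydrogen and a pyridine ring, attached through the ring carbon next to the pyridine nitrogen. The carbonyl group and the pyridine ring thus stand on adjacent ring atoms, C3 and C8.

The step drawn here, read from left to right, is a [2+2] cycloreversion of a cyclobutanone to a ketene and an alkene.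

The reactant `O=[C:3]1[CH2:4][CH2:7][C@@H:8]1c1ccccn1` has a four-membered ring of carbon atoms, and its ring bonds are C3-C4, C4-C7, C7-C8 and C8-C3. Two of these four break: C4-C7 and C8-C3, which share no atom. The other two remain and each gains a second bond: C4-C3 rises to a double bond, and C7-C8 rises to a double bond. No hydrogen changes its carbon, and the pyridine ring stays attached to C8 throughout.

The ring is gone in the products, and two separate molecules stand in its place. In `[CH2:4]=[C:3]=O`, C3 bears double bonds to the oxygen and to C4, and C4 is a methylene end. In `[CH2:7]=[CH:8]c1ccccn1`, C7 is a methylene end, and C8 bears the new double bond, its hydrogen and the pyridine ring, and it is a stereocentre no longer.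

Gas phase, electronic energies, barriers from the reactant at its lowest located minimum; the geometries come from B3LYP-D3(BJ)/def2-SVP. From B3LYP/def2-SVP to B3LYP-D3(BJ)/def2-SVP this step's barrier goes from 49.5 kcal/mol to 48.6 kcal/mol: by -0.9 kcal/mol. In its class, 41 steps computed alike, the same change comes to -0.7 kcal/mol in the median and to between -1.3 kcal/mol and -0.3 kcal/mol in eight of ten: this step lies inside that span. For a next step of this class computed alike: add the class's median to the barrier at B3LYP/def2-SVP and allow for 0.6 kcal/mol: so near the sum came to the barrier at B3LYP-D3(BJ)/def2-SVP in eight of ten or more of these steps. Held against this step: the sum, 48.8 kcal/mol, lies 0.2 kcal/mol from the barrier at B3LYP-D3(BJ)/def2-SVP, 48.6 kcal/mol: inside the allowance.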